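`O=[N+]([O-])c1ccc(-c2cc[c:9](-[c:3]3[n:4][o:1][c:5](=O)[o:8]3)cn2)cc1`

C9 is a carbon of a pyridine ring, and the same ring carries a nitrophenyl group on the carbon next to its nitrogen. C9 holds C3, a member of a five-membered ring in which N4, O1, C5 and O8 complete the circle. C5 also carries a carbonyl oxygen. The reaction as drawn is `O=[N+]([O-])c1ccc(-c2cc[c:9](-[c:3]3[n:4][o:1][c:5](=O)[o:8]3)cn2)cc1>>O=[C:5]=[O:1].O=[N+]([O-])c1ccc(-c2cc[c:9]([N:4]=[C:3]=[O:8])cn2)cc1`. The step drawn here, read from left to right, is a loss of carbon dioxide from a dioxazolone to an isocyanate (the Lossen type). On paper C9-N4 forms, while C9-C3, N4-O1 and C5-O8 break. C5 leaves with O1 and its carbonyl oxygen as carbon dioxide, and C3 stays with N4 and O8 in the isocyanate.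

The forecaster reasoned that the barrier would be set by the nitrogen-oxygen cleavage and by how willingly the pyridine ring migrated. The forecaster judged the migrating ring to be electron poor and expected a reluctant migrant. The forecaster thought that stretching three bonds at once would add to the cost. The forecaster argued that two strong cumulated double-bond systems would be made, carbon dioxide and the isocyanate. It reasoned that a ring with a weak nitrogen-oxygen bond would be destroyed. A strongly downhill step was expected on those two counts.

What follows is electronic energy at ωB97M-V/def2-TZVP on geometries from B3LYP-D3(BJ)/def2-SVP in the gas phase wherever nothing else is named, with each barrier counted from the reactant at its lowest located minimum. The calculation finds a barrier of 44.8 kcal/mol in electronic energy above the reactant at its lowest located minimum at ωB97M-V/def2-TZVP//B3LYP-D3(BJ)/def2-SVP in the gas phase. The blind forecast of 36.0 kcal/mol for the barrier in electronic energy above the reactant at its lowest located minimum at ωB97M-V/def2-TZVP//B3LYP-D3(BJ)/def2-SVP in the gas phase came out 8.8 kcal/mol too low.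

With zero-point energy included, the step has a barrier of 41.6 kcal/mol in electronic energy with zero-point energy above the reactant at its lowest located minimum at ωB97M-V/def2-TZVP//B3LYP-D3(BJ)/def2-SVP in the gas phase. The enthalpy of activation is the heat content of the saddle point minus that of the reactant, with zero-point and thermal energy included. On that count the step needs a barrier of 42.4 kcal/mol in enthalpy above the reactant at its lowest located minimum at ωB97M-V/def2-TZVP//B3LYP-D3(BJ)/def2-SVP in the gas phase. Free energy comes next, with a barrier of 40.2 kcal/mol in free energy (harmonic, 1 atm) above the reactant at its lowest located minimum at ωB97M-V/def2-TZVP//B3LYP-D3(BJ)/def2-SVP in the gas phase. Treating the low modes differently leads to a barrier of 40.7 kcal/mol in free energy (low modes after Grimme, 1 atm) above the reactant at its lowest located minimum at ωB97M-V/def2-TZVP//B3LYP-D3(BJ)/def2-SVP in the gas phase.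

The next question is what other levels make of the same structures. With the saddle point and the minima on both sides kept as optimised at B3LYP-D3(BJ)/def2-SVP, the barrier in electronic energy above the reactant at its lowest located minimum in the gas phase comes to 42.3 kcal/mol at B3LYP-D3(BJ)/def2-SVP, 52.6 kcal/mol at M06-2X/6-31G(d), 42.9 kcal/mol at ωB97X-D/6-311+G(d,p), 45.7 kcal/mol at ωB97X-D/def2-TZVP and 44.8 kcal/mol at ωB97M-V/def2-TZVP.

Last come the continuum solvent models. Going from the gas phase to the SMD (solvation model based on density) continuum model of acetonitrile at B3LYP-D3(BJ)/def2-SVP, in electronic energy, moves the barrier, counted from the reactant at its lowest located minimum, by 0.1 kcal/mol, which counts as about the same. For the other solvent, going from the gas phase to the SMD (solvation model based on density) continuum model of toluene at B3LYP-D3(BJ)/def2-SVP, in electronic energy, moves the barrier, counted from the reactant at its lowest located minimum, by 0.1 kcal/mol, which counts as about the same.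

Where does the step lead? The path ends with a -41.7 kcal/mol reaction energy in electronic energy between the minima at the two ends of the path at ωB97M-V/def2-TZVP//B3LYP-D3(BJ)/def2-SVP in the gas phase. The separated products show a -39.1 kcal/mol reaction energy in electronic energy between the separate, relaxed molecules of the two sides at ωB97M-V/def2-TZVP//B3LYP-D3(BJ)/def2-SVP in the gas phase. For the overall energy change, the blind forecast of -70.0 kcal/mol for the reaction energy in electronic energy between the separate, relaxed molecules of the two sides at ωB97M-V/def2-TZVP//B3LYP-D3(BJ)/def2-SVP in the gas phase came out 30.9 kcal/mol too low.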